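From `C/[N+:3]([CH2-:6])=[CH:9]/C#N.FC(F)(F)C(F)(F)[CH:4]=[CH2:5]>>C[N:3]1[CH2:6][CH2:5][C@@H:4](C(F)(F)C(F)(F)F)[C@H:9]1C#N`, two bonds have to be made, C9-C4 and C6-C5, and no bond has to be broken outright; C4-C5 and N3-C9 each drop to a single bond. As drawn, from left to right, this step is a 1,3-dipolar cycloaddition of an azomethine ylide to an alkene.

What does the ylide bring to the step? Its reacting part is a chain of three atoms: C6, N3 and C9. N3 stands in the middle, with the formal positive charge and a methyl group. C6 is a methylene end with the formal negative charge. C9 is doubly bonded to N3 and bears one hydrogen and the cyano group.

What does the alkene bring? Its double bond joins C4 and C5. C4 bears one hydrogen and the pentafluoroethyl group, and C5 is a methylene end with two hydrogens.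

Which end meets which? C6, the methylene end of the ylide, gains its new bond to C5, the methylene end of the alkene. C9, the end with the cyano group, gains its new bond to C4, the carbon with the pentafluoroethyl group. The two carbons that carry substituents thus become neighbours. The bonds inside the cyano, methyl and pentafluoroethyl groups stay as drawn.

What is new in the product? A saturated five-membered ring closes through N3, C6, C5, C4 and C9. The formal charges are gone, and N3 is a neutral ring nitrogen that keeps its methyl group. C9 and C4 are drawn as stereocentres, each with one hydrogen and its own substituent.

Gas phase, electronic energies, barriers from the complex of the two partners; the geometries come from B3LYP-D3(BJ)/def2-SVP. The path computed for this step runs through the exo saddle point. The two molecules first bind to a complex that lies 8.1 kcal/mol below them at B3LYP-D3(BJ)/def2-SVP; the saddle point lies above that complex and 2.6 kcal/mol below the separated molecules: hence the barriers here count from the complex. Keep basis-set superposition in mind: with a double-zeta basis, partners that sit close use each other's basis functions, so the complex and the saddle point both come out a few kcal/mol too low relative to the separated molecules.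

This step's barrier is 5.5 kcal/mol at B3LYP-D3(BJ)/def2-SVP and 7.2 kcal/mol at ωB97M-V/def2-TZVP: it moves by +1.7 kcal/mol. For that change the class's median is +1.5 kcal/mol over 308 steps computed alike; eight of ten lie between +0.4 kcal/mol and +2.5 kcal/mol; this step lies inside that span. The barrier at B3LYP-D3(BJ)/def2-SVP with the class's median added came within 1.1 kcal/mol of the barrier at ωB97M-V/def2-TZVP in eight of ten or more of these steps: allow for as much on a next step of the class. On this step itself 5.5 kcal/mol with the median added gives 7.0 kcal/mol, 0.2 kcal/mol from the 7.2 kcal/mol at ωB97M-V/def2-TZVP: within that allowance; taken as it is, the barrier at B3LYP-D3(BJ)/def2-SVP misses that at ωB97M-V/def2-TZVP by 1.7 kcal/mol; this step is one of the 308 steps counted.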